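I start with what is drawn. The step as written is `N#Cc1ccc([C:7](=[O:3])/[CH:4]=[CH:9]\[O:1][SiH3:6])cc1>>N#Cc1ccc(/[C:7]([O:3][SiH3:6])=[CH:4]/[CH:9]=[O:1])cc1`. I read the left side. C7 carries the cyanophenyl ring and the carbonyl oxygen O3. C4 stands next to C7 and holds one hydrogen. C9 stands next to C4, holds one hydrogen and carries O1. O1 carries the silyl group, with Si6 at its centre. Now the right side. Si6 sits on O3. O1 is a carbonyl oxygen on C9. As drawn, from left to right, this step is a 1,5-shift of a silyl group between the two oxygens of a silyl enol ether of a 1,3-dicarbonyl compound.

I commit to the bookkeeping. O3-Si6 forms. O1-Si6 breaks. C7-C4 rises to a double bond. C4-C9 drops to a single bond. O3-C7 drops to a single bond. C9-O1 rises to a double bond.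

Now the expectations from the structures alone. The forecaster reasoned that the cis alkene between C4 and C9 would keep O1 and O3 on the same side of the chain. It pictured silicon bridging the two oxygens in a cyclic arrangement. The forecaster thought silicon would tolerate five coordination. It expected silicon to bind O3 while still bound to O1. That should give a single stage through one transition state. The forecaster expected the two silicon-oxygen bonds to change together. It judged the exchange of aryl ketone for silyl enol ether to be fairly balanced, so the transition state should be central. The forecaster guessed a barrier height from that picture of hypervalent silicon.

I let the calculation speak now. Energies are given in electronic energy at B3LYP-D3(BJ)/def2-SVP in the gas phase, unless something else is named, and a barrier is counted from the minimum at the reactant end of the path. The bond orders are of Wiberg's kind, in the IAO basis.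

I follow the path from the reactant end and watch Si6 between O3 and O1. At 25% of the stretch of the path in which the bonds change the electronic energy at B3LYP-D3(BJ)/def2-SVP in the gas phase is 1.6 kcal/mol above the minimum at the reactant end of the path, with O3-Si6 at 2.16 Å (bond order 0.24), O1-Si6 at 1.77 Å (0.64).

Where does the transition state lie? The transition state comes at 58% of the stretch of the path in which the bonds change. The blind forecast that the transition state would be central holds: the two forming and breaking bonds have made 50% of their change in bond order at the transition state, on average: by that measure (under 40% early, over 60% late) it is central; where it lies on the way, in per cent of the stretch, is another measure. As for the shape of the path, the blind forecast that the path would run in one stage holds: the path has a single stage.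

Do O3-Si6 and O1-Si6 change in step? O3-Si6 is half changed at 50% of the stretch of the path in which the bonds change. O1-Si6 is half changed at 66% of that stretch. Concerning the sequence, the blind forecast that the two bonds would change together along the path is one that the numbers lean against: they put O3-Si6 ahead, though not by enough on every measure for a firm call.

Now Si6 again, between O3 and O1. At 75% of the stretch of the path in which the bonds change the electronic energy at B3LYP-D3(BJ)/def2-SVP in the gas phase is 3.5 kcal/mol above the minimum at the reactant end of the path, with O3-Si6 at 1.82 Å (bond order 0.58), O1-Si6 at 2.02 Å (0.34). The point at 75% of that stretch is not the path's end: its energy stands 2.6 kcal/mol above the minimum at the product end of the path. The calculation finds a 0.9 kcal/mol reaction energy in electronic energy between the minima at the two ends of the path at B3LYP-D3(BJ)/def2-SVP in the gas phase.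

How high is the barrier? The calculation gives a barrier in electronic energy above the minimum at the reactant end of the path at ωB97M-V/def2-TZVP//B3LYP-D3(BJ)/def2-SVP in the gas phase that comes to 6.1 kcal/mol. Beside it I set a barrier in electronic energy above the minimum at the reactant end of the path at B3LYP-D3(BJ)/def2-SVP in the gas phase that comes to 5.8 kcal/mol. The blind forecast of 17.0 kcal/mol for the barrier in electronic energy above the minimum at the reactant end of the path at B3LYP-D3(BJ)/def2-SVP in the gas phase lies 11.2 kcal/mol over the calculated value.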